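Let's write the step across the board: `O[CH:8]=[O:3].CC[CH:5]([NH2:7])[CH2:1]N>>[H]/[N:7]=[CH:5]/CC.N[CH2:1][CH:8](O)[OH:3]`. We begin with what sits on the reacting atoms. C8 carries a hydrogen, a hydroxyl group and the doubly bonded O3. In the other molecule, C5 carries an ethyl group and the nitrogen N7, and its neighbour C1 is a methylene carbon with an amino group of its own. N7 holds the hydrogen H7.

Now we read across the arrow. Two bonds form and two break. C1-C5 breaks and C8-C1 forms, so the methylene carbon changes partners. H7-N7 breaks and O3-H7 forms, carrying H7 across. C5-N7 rises to a double bond, and C8-O3 drops to a single bond. At the saddle point, the reacting atoms C8, C1, C5, N7, H7 and O3 form a ring of six atoms.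

We locate that saddle point and the minima on both sides at B3LYP-D3(BJ)/def2-SVP, and each other level here is a single point on those structures. The level is B3LYP-D3(BJ)/def2-SVP in the gas phase and the energies are given in electronic energy, unless something else is named; a barrier is counted from the separated molecules. How high does this saddle point stand? And how far does that number differ from level to level?

We take the shifts one at a time. Going from B3LYP-D3(BJ)/def2-SVP to M06-2X/def2-TZVP//B3LYP-D3(BJ)/def2-SVP, in electronic energy in the gas phase, raises the barrier, counted from the separated molecules, by 8.7 kcal/mol. Then the remaining level: going from B3LYP-D3(BJ)/def2-SVP to ωB97M-V/def2-TZVP//B3LYP-D3(BJ)/def2-SVP, in electronic energy in the gas phase, raises the barrier, counted from the separated molecules, by 11.1 kcal/mol.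

Now the heights themselves. Keeping the structures of the saddle point and of the minima on both sides as B3LYP-D3(BJ)/def2-SVP gave them, the barrier in electronic energy above the separated molecules in the gas phase is 64.6 kcal/mol at B3LYP-D3(BJ)/def2-SVP, 73.3 kcal/mol at M06-2X/def2-TZVP and 75.7 kcal/mol at ωB97M-V/def2-TZVP.

What about the two sides of the arrow, separated products against separated reactants? The calculation gives a 15.6 kcal/mol reaction energy in electronic energy between the separate, relaxed molecules of the two sides at B3LYP-D3(BJ)/def2-SVP in the gas phase. Next comes a 13.0 kcal/mol reaction energy in electronic energy between the separate, relaxed molecules of the two sides at M06-2X/def2-TZVP//B3LYP-D3(BJ)/def2-SVP in the gas phase. Beside it on the board we write a 14.3 kcal/mol reaction energy in electronic energy between the separate, relaxed molecules of the two sides at ωB97M-V/def2-TZVP//B3LYP-D3(BJ)/def2-SVP in the gas phase.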